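Note to self, straight from the drawing: `[CH:7]#[N+:1][O-:9].C[C:3](C(F)(F)F)=[O:8]>>C[C@@:3]1(C(F)(F)F)[O:9][N:1]=[CH:7][O:8]1`. The step drawn here, read from left to right, is a 1,3-dipolar cycloaddition of a nitrile oxide to a carbonyl group. The nitrile oxide `[CH:7]#[N+:1][O-:9]` has a bare end at carbon: C7 carries one hydrogen and is triple-bonded to N1, and N1 is bonded to O9, with the formal plus charge on N1 and the formal minus charge on O9. The ketone `C[C:3](=[O:8])C(F)(F)F` has C3 as its carbonyl carbon, double-bonded to O8, with a methyl group and a trifluoromethyl group on it. Two bonds form: C7-O8 joins the nitrile oxide's carbon to the carbonyl oxygen, and O9-C3 joins its oxygen to the carbonyl carbon. O8-C3 drops to a single bond. C7-N1 is a double bond in the product `C[C@:3]1(C(F)(F)F)[O:8][CH:7]=[N:1][O:9]1`, a neutral five-membered ring that runs C3, O9, N1, C7, O8. C3 there bears the two ring oxygens, the methyl group and the trifluoromethyl group, and is drawn as a stereocentre of one definite configuration. Nothing was optimised in a solvent model: the gas-phase geometries are kept, and the energy in such a model is computed on them as they are; each barrier stands above the separated molecules; the barriers told here are electronic energies, all at B3LYP-D3(BJ)/def2-SVP. From the gas phase to a conductor-like polarizable continuum model of toluene this step's barrier goes from 10.3 kcal/mol to 11.5 kcal/mol: the change of medium shifts the barrier by +1.2 kcal/mol. Taking the 72 counted steps of the class together, the shift of the barrier has +1.5 kcal/mol as its median and +1.2 kcal/mol to +1.9 kcal/mol as the span of eight in ten; this step, itself counted, lies at the lower edge of that span. If a further step of this class is in question, add 1.5 kcal/mol to the value in the gas phase, and the result estimates that step's barrier in the conductor-like model of toluene; the margin that goes with the estimate is 0.4 kcal/mol (so far does the span reach from its median); the margin tells how well the one medium's barrier can stand in for the other's, nothing on the continuum model's accuracy. Taking this step as the case, 10.3 kcal/mol plus 1.5 kcal/mol is 11.8 kcal/mol; in the conductor-like model of toluene the calculation finds 11.5 kcal/mol; the gap, 0.3 kcal/mol, lies inside the margin; with nothing added the gap would be 1.2 kcal/mol.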